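`CC(=O)O[C:6]1=[CH:2][CH2:7][N:1]=[N:9][CH2:5]1`

Two bonds have to break: C7-N1 and C5-N9. What else must change? The ring of `CC(=O)O[C:6]1=[CH:2][CH2:7][N:1]=[N:9][CH2:5]1` has six atoms. Its path runs C6, C2, C7, N1, N9, C5, and the acetoxy group stands on C6. C7-C2 rises to a double bond, and C6-C5 rises to a double bond. C2-C6 drops to a single bond. N9-N1 rises to a triple bond, which leaves `N#N` beside the open chain `C=CC(=C)OC(C)=O`. Two questions stand open from the drawing alone: how high is the saddle point on the way to these products, and how far does that height depend on the level at which it is taken?

Any number needs its level, so the thing to ask now is where the structures come from. The saddle point and the minima on both sides were optimised at B3LYP-D3(BJ)/def2-SVP; each other level below is a single point on those geometries. What follows is electronic energy at B3LYP-D3(BJ)/def2-SVP in the gas phase wherever nothing else is named, with each barrier counted from the reactant at its lowest located minimum.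

How high, then, is the saddle point at the geometry's own level? The calculation gives the step a barrier of 10.3 kcal/mol in electronic energy above the reactant at its lowest located minimum at B3LYP-D3(BJ)/def2-SVP in the gas phase. And how do the two sides of the reaction stand? The computed answer is a reaction energy of -31.8 kcal/mol in electronic energy between the separate, relaxed molecules of the two sides at B3LYP-D3(BJ)/def2-SVP in the gas phase.

What has to be known next is what a single point at M06-2X/6-31G(d) makes of the step. It comes to a barrier of 13.0 kcal/mol in electronic energy above the reactant at its lowest located minimum at M06-2X/6-31G(d)//B3LYP-D3(BJ)/def2-SVP in the gas phase. For the two sides, these single points yield a reaction energy of -30.9 kcal/mol in electronic energy between the separate, relaxed molecules of the two sides at M06-2X/6-31G(d)//B3LYP-D3(BJ)/def2-SVP in the gas phase. How large is the gap to the geometry's own level? Set against B3LYP-D3(BJ)/def2-SVP, M06-2X/6-31G(d)//B3LYP-D3(BJ)/def2-SVP raises the barrier, counted from the reactant at its lowest located minimum, by 2.6 kcal/mol, both in electronic energy in the gas phase.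

The same questions go to the next level. Its single points give a barrier of 13.2 kcal/mol in electronic energy above the reactant at its lowest located minimum at ωB97M-V/def2-TZVP//B3LYP-D3(BJ)/def2-SVP in the gas phase. The two sides stand at a reaction energy of -35.7 kcal/mol in electronic energy between the separate, relaxed molecules of the two sides at ωB97M-V/def2-TZVP//B3LYP-D3(BJ)/def2-SVP in the gas phase. And the gap this time? Set against B3LYP-D3(BJ)/def2-SVP, ωB97M-V/def2-TZVP//B3LYP-D3(BJ)/def2-SVP raises the barrier, counted from the reactant at its lowest located minimum, by 2.9 kcal/mol, both in electronic energy in the gas phase.

One level remains to be asked. Here the step has a barrier of 13.9 kcal/mol in electronic energy above the reactant at its lowest located minimum at ωB97X-D/6-311+G(d,p)//B3LYP-D3(BJ)/def2-SVP in the gas phase. Its two sides come out at a reaction energy of -32.9 kcal/mol in electronic energy between the separate, relaxed molecules of the two sides at ωB97X-D/6-311+G(d,p)//B3LYP-D3(BJ)/def2-SVP in the gas phase. What is left to check is the gap once again: set against B3LYP-D3(BJ)/def2-SVP, ωB97X-D/6-311+G(d,p)//B3LYP-D3(BJ)/def2-SVP raises the barrier, counted from the reactant at its lowest located minimum, by 3.6 kcal/mol, both in electronic energy in the gas phase.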